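`N#C[C:8]#[N+:5][O-:3].CC(C)(C)[C:2](c1ncco1)=[S:9]`

Look at the two molecules as they are drawn. In one, C8 carries a cyano group and is triply bonded to N5, and N5 carries O3, with the formal positive charge on N5 and the negative one on O3. In the other, C2 is doubly bonded to S9 and bears a tert-butyl group and an oxazole ring. Here is the reaction as drawn: `N#C[C:8]#[N+:5][O-:3].CC(C)(C)[C:2](c1ncco1)=[S:9]>>CC(C)(C)[C@:2]1(c2ncco2)[O:3][N:5]=[C:8](C#N)[S:9]1`. As drawn, from left to right, this step is a 1,3-dipolar cycloaddition of a nitrile oxide to a thiocarbonyl group. What has to change? Two bonds form, C8-S9 and O3-C2, while S9-C2 drops to a single bond and C8-N5 drops from a triple to a double bond. The atoms C2, O3, N5, C8 and S9 then make up a new ring of five atoms.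

Now, how high is the barrier? And which barrier do you mean, when one saddle point can be quoted as several numbers? Let us fix the setting, unless another is named: electronic energy, ωB97M-V/def2-TZVP//B3LYP-D3(BJ)/def2-SVP, the gas phase, with a barrier measured from the separated molecules. There the calculation finds a barrier of 6.1 kcal/mol in electronic energy above the separated molecules at ωB97M-V/def2-TZVP//B3LYP-D3(BJ)/def2-SVP in the gas phase.

What happens as you go from one kind of energy to the next? Zero-point energy comes in with a barrier of 5.8 kcal/mol in electronic energy with zero-point energy above the separated molecules at ωB97M-V/def2-TZVP//B3LYP-D3(BJ)/def2-SVP in the gas phase. Enthalpy brings a barrier of 5.6 kcal/mol in enthalpy above the separated molecules at ωB97M-V/def2-TZVP//B3LYP-D3(BJ)/def2-SVP in the gas phase. And free energy? Here you meet a barrier of 16.7 kcal/mol in free energy (harmonic, 1 atm) above the separated molecules at ωB97M-V/def2-TZVP//B3LYP-D3(BJ)/def2-SVP in the gas phase.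

Now the soft vibrations. Treating low modes after Grimme places each vibration's entropy between that of a harmonic oscillator and that of a free rotor, the softer the vibration the closer to the rotor, while zero-point energy and enthalpy stay harmonic. That treatment gives a barrier of 17.6 kcal/mol in free energy (low modes after Grimme, 1 atm) above the separated molecules at ωB97M-V/def2-TZVP//B3LYP-D3(BJ)/def2-SVP in the gas phase.

Next, swap the standard state for the other one. The harmonic treatment then comes out with a barrier of 14.8 kcal/mol in free energy (harmonic, 1 M) above the separated molecules at ωB97M-V/def2-TZVP//B3LYP-D3(BJ)/def2-SVP in the gas phase. Its counterpart is a barrier of 15.7 kcal/mol in free energy (low modes after Grimme, 1 M) above the separated molecules at ωB97M-V/def2-TZVP//B3LYP-D3(BJ)/def2-SVP in the gas phase.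

Every count so far began at the separated molecules. Where else can you begin? The two partners also form a complex, and that is a second zero. The saddle point stands at a barrier of 11.2 kcal/mol in electronic energy above the complex of the two partners at ωB97M-V/def2-TZVP//B3LYP-D3(BJ)/def2-SVP in the gas phase. The free-energy counterpart is a barrier of 12.7 kcal/mol in free energy (harmonic, 1 atm) above the complex of the two partners at ωB97M-V/def2-TZVP//B3LYP-D3(BJ)/def2-SVP in the gas phase.

How far apart do the two zeros lie? Counted from the complex of the two partners the barrier in electronic energy at B3LYP-D3(BJ)/def2-SVP in the gas phase is 7.1 kcal/mol higher than counted from the separated molecules. The depth of the complex is no sharp number here: in a double-zeta basis close partners borrow each other's basis functions, and that lowers both the complex and the transition state by a few kcal/mol against the separated molecules.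

Where does the step lead? The path ends at the new ring. The calculation gives a reaction energy of -41.0 kcal/mol in electronic energy between the minima at the two ends of the path at ωB97M-V/def2-TZVP//B3LYP-D3(BJ)/def2-SVP in the gas phase. The same path shows a reaction energy of -27.2 kcal/mol in electronic energy between the minima at the two ends of the path at B3LYP-D3(BJ)/def2-SVP in the gas phase.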